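`C=CC[N+:2](=[CH2:8])[O-:6].CS[C:4]#[C:9]C`

Which bonds have to be made, and which have to change, among N2, C8, O6, C4 and C9 in `C=CC[N+:2](=[CH2:8])[O-:6].CS[C:4]#[C:9]C>>C=CC[N:2]1[CH2:8][C:4](SC)=[C:9](C)[O:6]1`?

The step drawn here, read from left to right, is a 1,3-dipolar cycloaddition of a nitrone to an alkyne.

Two bonds form: C8-C4 and O6-C9. C8-N2 drops to a single bond, and C4-C9 drops to a double bond. N2-O6 is drawn as a single bond on both sides of the arrow. No bond is drawn as broken.

What does the nitrone bring to these bonds? In `C=CC[N+:2](=[CH2:8])[O-:6]`, N2 carries a positive formal charge and O6 a negative one. N2 is bonded to three atoms: to C8 by a double bond, to O6 by a single bond, and to the methylene carbon of an allyl group. C8 is a methylene end, with two hydrogens as its only other substituents. O6 is bonded to N2 alone.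

What does the alkyne bring? In `CS[C:4]#[C:9]C`, C4 and C9 are joined by a triple bond, and the two ends differ. C4 bears a methylthio group through its sulfur atom, and C9 bears a methyl group. Neither carbon bears a hydrogen.

Which end meets which? As drawn, the methylene end C8 meets C4, the carbon with the methylthio group, and O6 meets C9, the carbon with the methyl group.

What is new in the product? `C=CC[N:2]1[CH2:8][C:4](SC)=[C:9](C)[O:6]1` holds a new five-membered ring, closed by C8-C4 and O6-C9, and its ring double bond carries the methylthio group and the methyl group. The formal charges are gone. The allyl group remains on N2, its carbon-carbon double bond drawn as in the nitrone.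

Both barriers are electronic energies in the gas phase, counted from the separated molecules, on geometries from B3LYP-D3(BJ)/def2-SVP. -1.3 kcal/mol: by so much this step's barrier moves from M06-2X/def2-TZVP, 11.7 kcal/mol, to ωB97M-V/def2-TZVP, 10.4 kcal/mol. For that change the class's median is -1.2 kcal/mol over 194 steps computed alike; eight of ten lie between -1.9 kcal/mol and -0.8 kcal/mol; this step lies inside that span. The barrier at M06-2X/def2-TZVP with the class's median added came within 0.7 kcal/mol of the barrier at ωB97M-V/def2-TZVP in eight of ten or more of these steps: allow for as much on a next step of the class. For this step the sum is 10.5 kcal/mol and the barrier at ωB97M-V/def2-TZVP 10.4 kcal/mol: 0.1 kcal/mol apart, within the allowance; with nothing added the two barriers lie 1.3 kcal/mol apart; this step is one of the 194 steps counted.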